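`C[C:9](C)=[CH2:5].[H]/N=[C:3](\C)[O:6]O`

Which bonds among C3, C5, O6 and C9 have to be made and broken in `C[C:9](C)=[CH2:5].[H]/N=[C:3](\C)[O:6]O>>[H]/N=[C:3](\C)[CH2:5][C:9](C)(C)[O:6]O`? The bonds that change in this step: a carbon-carbon bond forms, a carbon-oxygen bond forms, a carbon-oxygen bond breaks and a carbon-carbon double bond becomes a single bond; the members of its class, steps that start from two molecules, drawn from a public data set and recomputed here, share this pattern. Membership goes by the changing bonds and by which of them share an atom, not by what else the molecules bear; the largest member has 10 non-hydrogen atoms.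

Now you put labels on those bonds. What are the two molecules? The alkene is `[CH2:5]=[C:9](C)C`: C5 is its methylene end, and C9, at the other end of the double bond, bears two methyl groups. Its partner, `[H]/N=[C:3](\C)[O:6]O`, is a small imine: C3 carries a methyl group, a double bond to a nitrogen that bears one hydrogen, and O6. What hangs on O6? A further oxygen with a hydrogen on it, which makes a hydroperoxy group. Which atoms pair up? You join C5 to C3 in the new bond C3-C5, and O6 to C9 in the new bond O6-C9. C3-O6 breaks, and C9-C5 drops to a single bond. At the saddle point C3, C5, C9 and O6 stand in a ring of four atoms. What is new in the product, `[H]/N=[C:3](\C)[CH2:5][C:9](C)(C)[O:6]O`? C3 now bears C5 where it bore O6, C5 is a methylene link between C3 and C9, and C9 is a saturated carbon bearing O6 and its two methyl groups.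

Both barriers are electronic energies in the gas phase, counted from the separated molecules, on geometries from B3LYP-D3(BJ)/def2-SVP. 63.2 kcal/mol at M06-2X/def2-TZVP, 60.8 kcal/mol at ωB97M-V/def2-TZVP: this step's barrier moves by -2.4 kcal/mol between the two. In its class, 179 steps computed alike, the same change comes to -2.8 kcal/mol in the median and to between -4.1 kcal/mol and -1.7 kcal/mol in eight of ten: this step lies inside that span. Take the barrier at M06-2X/def2-TZVP of a next step computed alike and add the median of its class; the barrier at ωB97M-V/def2-TZVP should lie within 1.3 kcal/mol of that: it held in eight of ten or more of these steps. This step's own barriers, 63.2 kcal/mol at M06-2X/def2-TZVP and 60.8 kcal/mol at ωB97M-V/def2-TZVP, differ by 2.4 kcal/mol; the sum with the median, 60.4 kcal/mol, is 0.4 kcal/mol off, within the allowance. This step belongs to the 179 steps counted.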